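`O=[C:2]1[CH2:1][C@H:5](c2ccc(Br)cc2)[O:4]1>>O=[C:2]=[O:4].Brc1ccc([CH:5]=[CH2:1])cc1`

`O=[C:2]1[CH2:1][C@@H:5](C2CC2)[O:4]1>>O=[C:2]=[O:4].C1CC1[CH:5]=[CH2:1]`

The two reactions drawn here belong to one class: read from left to right, each is a loss of carbon dioxide from a beta-lactone ([2+2] cycloreversion to an alkene).

Both the 4-bromophenyl member and the cyclopropyl member start from the same four-membered ring, made up of C2, C1, C5 and O4. C2 is a carbonyl carbon: it carries an exocyclic oxygen and is bonded to the ring oxygen O4. C1 is a methylene carbon between C2 and C5, and C5 bears one hydrogen and one substituent. In both reactions two ring bonds break, C1-C2 and C5-O4, and no new bond forms. The two ring bonds that remain, C1-C5 and O4-C2, each rise to a double bond. The one group that is changed is the substituent on C5, and it sits directly on an atom of a breaking bond. In the 4-bromophenyl member it is a benzene ring joined to C5 through one ring carbon, with bromine on the opposite ring carbon. In the cyclopropyl member it is a three-membered carbon ring joined to C5 through one of its carbons. C2, O4 and the exocyclic oxygen end up as carbon dioxide in both reactions. The other product is the alkene built on C1 and C5, with the substituent still on C5.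

Two barriers that lie 1.0 kcal/mol or less apart count as too close to call; the zero of both barriers is the reactant at its lowest located minimum; the numbers compared are barriers at B3LYP-D3(BJ)/def2-SVP in the gas phase; both kinds of energy are computed on one set of geometries, optimised at B3LYP-D3(BJ)/def2-SVP, with the harmonic frequencies from there; a free energy here means 298.15 K and an ideal gas at 1 atm for every molecule.

The barriers in electronic energy are 32.0 kcal/mol for the 4-bromophenyl member and 33.3 kcal/mol for the cyclopropyl member: the two lie 1.3 kcal/mol apart, and the 4-bromophenyl member has the lower barrier.

In free energy one finds a barrier of 29.1 kcal/mol for the 4-bromophenyl member and of 30.0 kcal/mol for the cyclopropyl member; the gap, 0.9 kcal/mol, is too close to call.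

Between electronic energy and free energy the two barriers move by -2.9 kcal/mol (the 4-bromophenyl member) and -3.3 kcal/mol (the cyclopropyl member): the gap (the cyclopropyl member's barrier less the 4-bromophenyl member's) goes from +1.3 kcal/mol to +0.9 kcal/mol and so moves by 0.4 kcal/mol.

Taking the counted pairs of the class together, 196 pairs of 106 reactions, 3.1 kcal/mol is the median size of a barrier's move and 0.3 kcal/mol that of a gap's; eight of ten gaps move by 0.7 kcal/mol or less; where the gap is called in electronic energy, in 151 pairs, the order holds in free energy in 142, turns in none and is too close to call in 9; the count takes in this pair too.

Should a further pair of this class come up, carry the gap over from electronic energy to free energy unchanged and allow 0.7 kcal/mol, which covers eight cases of ten; a single barrier is another matter: its median move, 3.1 kcal/mol, is at least twice the gap's, 0.3 kcal/mol; how true the harmonic treatment is lies outside these numbers.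

This pair's gap moves by 0.4 kcal/mol, within the allowance of 0.7 kcal/mol; the order of the two is called in electronic energy and too close to call in free energy.

How often such an estimate holds was counted on some computed cases of the class; for further cases it may hold less often.

On the same geometries the more reliable ωB97M-V/def2-TZVP gives electronic barriers of 39.2 kcal/mol for the 4-bromophenyl member and 37.9 kcal/mol for the cyclopropyl member. By those values the cyclopropyl member has the lower barrier, the reverse of the order found above. In free energy, by the same corrections as above, they become 36.3 kcal/mol for the 4-bromophenyl member and 34.6 kcal/mol for the cyclopropyl member, so there the cyclopropyl member has the lower barrier.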